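`Cc1c([C:4](C)=[O:2])nnc2c(C#N)c(N3CCCCC3)nn12.[RuH2:5]<-1<-2(<-[C-]#[O+])<-[P](C(C)C)(C(C)C)CC[NH:3]2CC[P]1(C(C)C)C(C)C`

Hydrides sit directly on Ru5, H5 among them, in the step treated here:

`Cc1c([C:4](C)=[O:2])nnc2c(C#N)c(N3CCCCC3)nn12.[RuH2:5]<-1<-2(<-[C-]#[O+])<-[P](C(C)C)(C(C)C)CC[NH:3]2CC[P]1(C(C)C)C(C)C>>Cc1c([C@@H:4](C)[O-:2])nnc2c(C#N)c(N3CCCCC3)nn12.[RuH+:5]<-1<-2(<-[C-]#[O+])<-[P](CC[NH:3]2CC[P]1(C(C)C)C(C)C)(C(C)C)C(C)C`

In the starting complex Ru5 carries carbon monoxide and an amine pincer with two diisopropylphosphino arms. The amine nitrogen N3 of that pincer carries H3, a hydrogen that matters throughout this case. The acceptor is a ketone, with C4 bonded to O2, to a methyl group and to a fused aromatic ring system rich in nitrogen. That ring system also bears a nitrile, a saturated nitrogen ring and a methyl group on the carbon next to the ketone.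

The step is the shift of a hydride from a pincer complex of ruthenium to a carbonyl group, as far as the ion pair. In the drawing C4-H5 forms, and Ru5-H5 breaks. OrbMol v2 (a neural network potential) yielded the coordinates and energies. At the start the two drawn molecules form one complex. It is not drawn, but at the end H5 is still held by Ru5 as well. H3 stays on N3, and at the end it holds O2 in an ion pair, and its own move was not followed.

The forecaster was given the structures, the type of step, the method and a remark on the start, but no number. The forecaster judged that the hydrides on the metal pushed strongly against each other, leaving Ru5-H5 weak and H5 unusually hydridic, and it reasoned that the electron-rich phosphine arms compensated for the density withdrawn by carbon monoxide. It regarded the ketone as a very good acceptor, as the electron-poor ring system with its nitrile stabilised the negative charge developing on O2, and it counted the neighbouring ring methyl as only slight crowding. It expected H3 to interact with O2 already in the reactant form and to hold it more strongly at the saddle point, polarising the carbonyl without being transferred, along a well-organised outer-sphere path. It reasoned that the main cost was charge separation in the gas phase, and that the tight contact between the cationic metal fragment and the alkoxide offset much of that cost. It also noted that the metal gained a vacant site, which the remaining hydride stabilised only partly. From these considerations it expected a low barrier and a slightly uphill, almost thermoneutral step, with the ion pair staying tight. With a strong donor, a strong acceptor and that energy balance, it placed the transition state fairly early to central, with H5 only modestly displaced from the metal and still far from C4.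

OrbMol v2 imitates ωB97M-V/def2-TZVPD, and a small network taught at that level on similar steps corrected the electronic energies. Zero-point energy is missing from the electronic energies, while a hydrogen moves in this step. Counting starts at the starting minimum, in gas-phase electronic energy. The calculation yields an 8.3 kcal/mol barrier. The barrier counts from one arrangement and conformer of the partners, and a lower one may exist. The guess for the barrier, 9.0 kcal/mol, turned out 0.7 kcal/mol too high. The end lies 1.2 kcal/mol above the start, which leaves 7.1 kcal/mol for the reverse step. On the end minus the start the forecaster gave 3.0 kcal/mol, which is 1.8 kcal/mol too high.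

The geometry of the moving hydrogen comes next. C4-H5 measures 1.63 Å at the saddle point, and on C4-H5 at the transition state the forecaster named 1.58 Å, which is 0.05 Å too short. Ru5-H5 stands at 1.76 Å at the transition state, and the guess for Ru5-H5 at the saddle, 1.87 Å, proved 0.11 Å too long. At the saddle point the angle Ru5-H5-C4 comes to 149°. The remaining contacts concern the amine and the carbonyl. O2···H3 measures 1.94 Å at the saddle point, and at the transition state N3-H3 comes to 1.03 Å. The angle N3-H3-O2 is 141° at the saddle. At the saddle point O2-C4 measures 1.25 Å, and at the transition state Ru5-N3 measures 2.19 Å. No bond lengths are given for the start and the end, as too few were checked.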